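The reaction `CC[N:5]=[N+:9]=[N-:7].N#C[C:3](C#N)=[CH2:8]>>CC[N:5]1[N:9]=[N:7][C:3](C#N)(C#N)[CH2:8]1` brings together `CC[N:5]=[N+:9]=[N-:7]` and `[CH2:8]=[C:3](C#N)C#N`. In the alkene, both cyano groups stand on C3, C8 is a bare methylene end, and C3 and C8 are joined by a double bond as drawn. In the azide, an ethyl group stands on N5, one end of the chain of N5, N9 and N7, and the other end, N7, bears no group. Two bonds form: N5-C8 and N7-C3. The second member of the pair keeps this alkene and replaces the azide by `CSc1ccc([N:5]=[N+:9]=[N-:7])cc1`, with a 4-(methylthio)phenyl group on N5. Nothing else in the drawing differs. The change stands directly on an atom that gains a bond, and its new partner C8 bears only hydrogens.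

The forecaster reasoned that N5 would lose electron density to C8 on the way to the transition state. The barrier should then depend on how well the group on N5 supports that nitrogen. The forecaster assumed that the ethyl group could give only weak support. The aryl ring should conjugate with the azide and raise its highest occupied orbital, and the para methylthio group should add electron density. The forecaster concluded that the 4-(methylthio)phenyl member would have the lower barrier, and it thought the gap would be clear.

Unless something else is named, barriers are counted from the separated molecules and given in electronic energy, in the gas phase, at ωB97M-V/def2-TZVP//B3LYP-D3(BJ)/def2-SVP. The blind forecast that the 4-(methylthio)phenyl member would have the lower barrier does not hold: the barrier in electronic energy above the separated molecules at ωB97M-V/def2-TZVP//B3LYP-D3(BJ)/def2-SVP in the gas phase for the 4-(methylthio)phenyl member, 14.5 kcal/mol, is higher than that for the ethyl member, 12.1 kcal/mol. As to the size of the gap, the blind forecast of 2.5 kcal/mol for the gap by which the 4-(methylthio)phenyl member would lie below the other, both barriers taken in electronic energy above the separated molecules at ωB97M-V/def2-TZVP//B3LYP-D3(BJ)/def2-SVP in the gas phase, came out 4.9 kcal/mol too large. In the calculation, the barrier in electronic energy above the separated molecules at ωB97M-V/def2-TZVP//B3LYP-D3(BJ)/def2-SVP in the gas phase of the 4-(methylthio)phenyl member lies 2.4 kcal/mol above that of the ethyl member.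

Both saddle points can now be read bond by bond. The bond orders are of Wiberg's kind, in the IAO basis, at B3LYP-D3(BJ)/def2-SVP. The varied group stands on N5, and the bond to examine is N5-C8. The two members are about the same in the N5-C8 distance and the mean share of their change in bond order that the two forming bonds have made, all at the transition state. The other new bond, N7-C3, closes on the carbon that bears both cyano groups. N7-C3 at the transition state of the 4-(methylthio)phenyl member, 2.38 Å, is shorter than that bond at the transition state of the ethyl member, 2.47 Å. Within each structure, the two new bonds can be set against each other. At the transition state of the ethyl member, N7-C3 is less advanced than N5-C8, and N5-C8 is further along than N7-C3 at the transition state of the 4-(methylthio)phenyl member. For the evenness of the bond changes, the synchronicity at the transition state of the ethyl member, 0.64, is smaller than that at the transition state of the 4-(methylthio)phenyl member, 0.70. As for the position along the path, the transition state is early in both members. At the product end of the step, the reaction energy in electronic energy between the separate, relaxed molecules of the two sides at ωB97M-V/def2-TZVP//B3LYP-D3(BJ)/def2-SVP in the gas phase for the ethyl member, -22.7 kcal/mol, is lower than that for the 4-(methylthio)phenyl member, -20.7 kcal/mol.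

Does the barrier go along with the N7-C3 distance at the transition state in this pair? In this pair the lower barrier in electronic energy above the separated molecules at ωB97M-V/def2-TZVP//B3LYP-D3(BJ)/def2-SVP in the gas phase goes with the longer N7-C3 distance at the transition state.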